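`CCO[C:2]1=[CH:6][CH2:1][S:7][CH:5]=[CH:8]1`

An ethoxy group sits on C2, a ring carbon drawn double to C6 and single to C8. C6 leads on to the saturated methylene carbon C1, which is bonded to the ring sulfur S7, and S7 is bonded on its other side to C5, the end of the C5-C8 double bond drawn in the ring. The ring is six-membered, and the step as drawn is `CCO[C:2]1=[CH:6][CH2:1][S:7][CH:5]=[CH:8]1>>CCO/[C:2]([CH:6]=[CH2:1])=[CH:8]/[CH:5]=[S:7]`.

The step drawn here, read from left to right, is a six-electron ring opening of a 2H-thiopyran, in which the bond from sulfur to the saturated ring carbon breaks, to an open-chain thiocarbonyl compound with a cis middle double bond.

Read from the two drawings, S7-C1 breaks and no new sigma bond appears. S7-C5, C1-C6 and C2-C8 each rise to a double bond, whereas C6-C2 and C8-C5 each drop to a single bond.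

From these structures one would expect the ring opening to be uphill. The forecaster reasoned that a carbon-sulfur pi bond was weak. The forecaster expected conjugation along the open chain to soften that cost. The forecaster also expected the ethoxy group on C2 to feed electron density toward C5. For the barrier, the forecaster reasoned that a long, polarizable carbon-sulfur bond would be cheap to stretch. The forecaster expected the uphill balance to push the saddle point later and higher.

Energies can now enter: here the level is ωB97M-V/def2-TZVP//B3LYP-D3(BJ)/def2-SVP in the gas phase, energies are told in electronic energy and a barrier is measured from the reactant at its lowest located minimum, save where something else is named. The calculation gives a barrier of 29.4 kcal/mol at ωB97M-V/def2-TZVP//B3LYP-D3(BJ)/def2-SVP in the gas phase, in electronic energy, above the reactant at its lowest located minimum. On the height of this climb, the blind forecast of 30.0 kcal/mol for the barrier in electronic energy above the reactant at its lowest located minimum at ωB97M-V/def2-TZVP//B3LYP-D3(BJ)/def2-SVP in the gas phase came out 0.6 kcal/mol too high, which counts as a hit.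

That figure is bare electronic energy, and other kinds of energy can be quoted for the same saddle point. Zero-point energy is the vibrational energy that a molecule keeps even in its lowest state. With this term included, the saddle point stands at a barrier of 28.3 kcal/mol at ωB97M-V/def2-TZVP//B3LYP-D3(BJ)/def2-SVP in the gas phase, in electronic energy with zero-point energy, above the reactant at its lowest located minimum. Next comes a barrier of 28.2 kcal/mol at ωB97M-V/def2-TZVP//B3LYP-D3(BJ)/def2-SVP in the gas phase, in enthalpy, above the reactant at its lowest located minimum. Free energy brings a barrier of 28.2 kcal/mol at ωB97M-V/def2-TZVP//B3LYP-D3(BJ)/def2-SVP in the gas phase, in free energy (harmonic, 1 atm), above the reactant at its lowest located minimum. A change of standard state gives a barrier of 28.2 kcal/mol at ωB97M-V/def2-TZVP//B3LYP-D3(BJ)/def2-SVP in the gas phase, in free energy (harmonic, 1 M), above the reactant at its lowest located minimum. The treatment of the low modes gives a barrier of 28.3 kcal/mol at ωB97M-V/def2-TZVP//B3LYP-D3(BJ)/def2-SVP in the gas phase, in free energy (low modes after Grimme, 1 atm), above the reactant at its lowest located minimum, and with the other standard state it gives a barrier of 28.3 kcal/mol at ωB97M-V/def2-TZVP//B3LYP-D3(BJ)/def2-SVP in the gas phase, in free energy (low modes after Grimme, 1 M), above the reactant at its lowest located minimum.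

The electronic method is a separate choice. Turning to the level of theory, keeping the structures of the saddle point and of the minima on both sides as B3LYP-D3(BJ)/def2-SVP gave them, the barrier in electronic energy above the reactant at its lowest located minimum in the gas phase is 21.0 kcal/mol at B3LYP-D3(BJ)/def2-SVP, 20.9 kcal/mol at B3LYP/6-31G(d), 27.1 kcal/mol at M06-2X/6-31G(d), 28.6 kcal/mol at M06-2X/def2-TZVP and 29.4 kcal/mol at ωB97M-V/def2-TZVP. Taking the first entry of that series as the reference, from B3LYP-D3(BJ)/def2-SVP to B3LYP/6-31G(d)//B3LYP-D3(BJ)/def2-SVP the barrier, counted from the reactant at its lowest located minimum, moves by 0.1 kcal/mol: the two values count as about the same; both barriers are in electronic energy in the gas phase. The second comparison concerns the change of functional: from B3LYP-D3(BJ)/def2-SVP to M06-2X/6-31G(d)//B3LYP-D3(BJ)/def2-SVP the barrier, counted from the reactant at its lowest located minimum, rises by 6.1 kcal/mol; both barriers are in electronic energy in the gas phase. In the third, from B3LYP-D3(BJ)/def2-SVP to M06-2X/def2-TZVP//B3LYP-D3(BJ)/def2-SVP the barrier, counted from the reactant at its lowest located minimum, rises by 7.6 kcal/mol; both barriers are in electronic energy in the gas phase.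

Solvent comes last, with two continuum models for each of two solvents. For acetonitrile, the barrier, counted from the reactant at its lowest located minimum, falls by 1.1 kcal/mol on the way from the gas phase into a conductor-like polarizable continuum model of acetonitrile, at B3LYP-D3(BJ)/def2-SVP, in electronic energy, and the barrier, counted from the reactant at its lowest located minimum, moves by 1.0 kcal/mol on the way from the gas phase into the SMD (solvation model based on density) continuum model of acetonitrile, at B3LYP-D3(BJ)/def2-SVP, in electronic energy: the two values count as about the same. For toluene, the barrier, counted from the reactant at its lowest located minimum, moves by 0.5 kcal/mol on the way from the gas phase into a conductor-like polarizable continuum model of toluene, at B3LYP-D3(BJ)/def2-SVP, in electronic energy: the two values count as about the same, and the barrier, counted from the reactant at its lowest located minimum, moves by 0.4 kcal/mol on the way from the gas phase into the SMD (solvation model based on density) continuum model of toluene, at B3LYP-D3(BJ)/def2-SVP, in electronic energy: the two values count as about the same.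

The step leads to the open chain `C=C/C(=C\C=S)OCC`. The path ends with a 24.2 kcal/mol reaction energy at ωB97M-V/def2-TZVP//B3LYP-D3(BJ)/def2-SVP in the gas phase, in electronic energy, between the minima at the two ends of the path. A second value is an 18.1 kcal/mol reaction energy at B3LYP-D3(BJ)/def2-SVP in the gas phase, in electronic energy, between the minima at the two ends of the path. The opening carries a 14.9 kcal/mol reaction energy at ωB97M-V/def2-TZVP//B3LYP-D3(BJ)/def2-SVP in the gas phase, in electronic energy, between the reactant and the product, each at its lowest located minimum. The blind forecast of 10.0 kcal/mol for the reaction energy in electronic energy between the reactant and the product, each at its lowest located minimum at ωB97M-V/def2-TZVP//B3LYP-D3(BJ)/def2-SVP in the gas phase came out 4.9 kcal/mol too low.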